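Problem. Take the step `C[CH:5]([OH:4])[CH:1](C)C[CH:9]=[O:6]>>C[CH:5]=[O:4].C[CH:1]1C[CH:9]1[OH:6]`. How high is the barrier, and how long are the four forming and breaking bonds C1-C9, O6-H4, C5-C1 and O4-H4 at the saddle point? The answer is wanted in the following convention. The RGD1 data set gives the saddle point and the energies: electronic energies at B3LYP-D3/TZVP in the gas phase, each side as the set optimised it, each molecule on its own. Ours, on the set's geometries, are the bond orders (Wiberg, IAO basis) and the IAO charges, at B3LYP-D3(BJ)/def2-SVP. The set assigned the saddle point to this reaction with a trained classifier, and it reports no path followed from it at a DFT level.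

Which bonds change? In the reactant `C[CH:5]([OH:4])[CH:1](C)C[CH:9]=[O:6]`, C5 carries the hydroxyl group O4-H4 and is bonded to C1. A methylene group links C1 to the aldehyde carbon C9, which is doubly bonded to O6. In the products, C5-C1 breaks and O4-H4 breaks, while C1-C9 forms and O6-H4 forms. That gives `CC=O` and the three-membered ring alcohol `CC1CC1O`.

What kind of transition state is this? The reacting atoms O4, C5, C1, C9, O6 and H4 form a ring of six atoms.

What would one expect from the structures alone? The forecaster reasoned that a six-centre fragmentation of this type is costly to begin with. It reasoned that closing a three-membered ring should add to that cost. The forecaster argued that C1 would take on carbanion-like character, which its methyl group should do nothing to stabilise. For C1-C9 the forecaster pictured a partly formed bond, expected to lie between the reactant's distance across the methylene group and the product's ring bond. The forecaster thought that O6 would become alkoxide-like and should pull H4 somewhat beyond the midpoint.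

How high is the climb? The calculation finds a barrier of 58.9 kcal/mol above the reactant. On that height: the blind forecast of 75.0 kcal/mol for the barrier was 16.1 kcal/mol too high.

What do the products cost? The two separate products stand at a reaction energy of 30.7 kcal/mol. The way back has a reverse barrier of 28.2 kcal/mol above the separate products.

How long are the four bonds? The optimised saddle point has lengths of 1.93 Å for C1-C9 and 1.21 Å for O6-H4 and 2.29 Å for C5-C1 and 1.17 Å for O4-H4 at the transition state. For the new carbon-carbon bond, the forecast of 1.90 Å for C1-C9 was 0.03 Å too short, which counts as a hit. The forecast of 1.30 Å for O4-H4 was 0.13 Å too long, which counts as a hit.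

How far has the hydrogen come between its two oxygens? O4-H4 and O6-H4 are about equally far along at the transition state.

The answer: a barrier of 58.9 kcal/mol above the reactant at B3LYP-D3/TZVP; C1-C9 at 1.93 Å and O6-H4 at 1.21 Å and C5-C1 at 2.29 Å and O4-H4 at 1.17 Å at the transition state.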